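The groups at the reacting atoms can be read off the step as drawn: `COC[CH-:6][S@+:9](C)[C:1](C)(C)[CH3:7]>>COC[CH2:6][S:9]C.C[C:1](C)=[CH2:7]`. The step drawn here, read from left to right, is an alpha',beta elimination of a free sulfonium ylide over five centres, the ylide carbon taking the beta hydrogen, giving an alkene and a sulfide. The reactant, `COC[CH-:6][S@+:9](C)[C:1](C)(C)[CH3:7]`, has its negative formal charge on C6 and its positive formal charge on S9, and these two atoms are directly bonded. C6 carries one hydrogen and a methoxymethyl group. S9 carries a methyl group besides C6 and C1. C1 is bonded to S9 and to three methyl carbons, of which C7 is one, and H7 is one of the hydrogens on C7. The product side holds two neutral molecules. One is the sulfide `COC[CH2:6][S:9]C`, in which S9 bears a methyl group and C6, and C6 is a methylene carbon holding the former H7 beside the methoxymethyl group. The other is the alkene `C[C:1](C)=[CH2:7]`, in which C1 bears two methyl groups and is double-bonded to C7, a methylene end. The new bond on the product side is H7-C6, with H7 passing from C7 to C6. The bonds that are gone are H7-C7 and C1-S9. C7-C1 rises to a double bond. Electronic energies in the gas phase are used throughout; each reaction energy is taken between the separate, relaxed molecules of the two sides; the geometries come from B3LYP-D3(BJ)/def2-SVP and stay the same at both levels. The reaction energy of this step is -35.7 kcal/mol at B3LYP/def2-SVP, -25.7 kcal/mol at B3LYP-D3(BJ)/def2-SVP; that is a shift of +10.0 kcal/mol. Among the 62 steps counted for this class, the median shift is +7.5 kcal/mol and eight of ten fall between +5.4 kcal/mol and +10.6 kcal/mol; among those counted, this step lies inside that span. On a further step of the class, add 7.5 kcal/mol to the value at B3LYP/def2-SVP, and the result estimates that step's reaction energy at B3LYP-D3(BJ)/def2-SVP; 3.1 kcal/mol is the margin, that span's farthest reach from its median; it is the shift's spread that the margin measures: how near either level comes to the true value is another matter. On this step: -35.7 kcal/mol plus 7.5 kcal/mol gives -28.2 kcal/mol, where B3LYP-D3(BJ)/def2-SVP gives -25.7 kcal/mol; the difference, 2.5 kcal/mol, is inside the margin; taken over unchanged, the value at B3LYP/def2-SVP would lie 10.0 kcal/mol from the one at B3LYP-D3(BJ)/def2-SVP.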